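`C[C:7](=[O:4])[C:2](C(F)(F)F)=[C:6](C)[CH3:9]`

H9-O4 has to be made and H9-C9 has to be broken in the reaction `C[C:7](=[O:4])[C:2](C(F)(F)F)=[C:6](C)[CH3:9]>>C/[C:7]([OH:4])=[C:2](\C(F)(F)F)[C:6](C)=[CH2:9]`. As drawn, from left to right, this step is a [1,5] sigmatropic shift of hydrogen from a methyl group, cis to the carbonyl group, to the oxygen of an enone or enal, giving a dienol. What do you have at the start? You have an enone. C7 is the carbonyl carbon: it carries a methyl group and the oxygen O4, and it is joined to C2. C2 carries a trifluoromethyl group and stands in a double bond to C6. C6 carries two methyl groups, and C9 is the carbon of one of them, with H9 among its hydrogens. Where does H9 go? It passes from C9 to O4, across the chain of atoms that joins them. And what happens along that chain? C9-C6 rises to a double bond, C6-C2 drops to a single bond, C2-C7 rises to a double bond, and C7-O4 drops to a single bond. What do you have at the end? You have a dienol: O4 now bears the former H9 as a hydroxyl group, and C9 is a methylene end.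
Measured from the reactant at its lowest located minimum, the two barriers share one level, B3LYP-D3(BJ)/def2-SVP in the gas phase, which also gave geometries and harmonic frequencies; in this class one molecule passes through the saddle point. The zero-point energy is the vibrational energy left at absolute zero; the saddle point's share less the starting point's is added to the electronic barrier. This step shows 22.6 kcal/mol as electronic barrier and 20.0 kcal/mol with zero-point energy, hence a correction of -2.6 kcal/mol. Four in five corrections among 225 counted steps of this class fall between -2.8 kcal/mol and -2.5 kcal/mol; the median is -2.6 kcal/mol; the step told here lies inside that range. The rule to carry over: electronic barrier less 2.6 kcal/mol gives the barrier with zero-point energy, within 0.2 kcal/mol for at least four in five counted steps. On this step the rule predicts 20.0 kcal/mol, the calculation finds 20.0 kcal/mol, 0.0 kcal/mol away, inside the margin.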